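`C1CC[S:5]CC1.COC(=O)[CH2:3][Cl:4]`

Start with what the drawing can vouch for, and nothing beyond it. The sulfide is a six-membered ring with one sulfur atom in it. S5 has a ring methylene group on each side. C3 is a methylene carbon, and it carries Cl4 on one side and the ester group on the other. The reaction as drawn is `C1CC[S:5]CC1.COC(=O)[CH2:3][Cl:4]>>COC(=O)[CH2:3][S+:5]1CCCCC1.[Cl-:4]`. As drawn, from left to right, this step is a bimolecular alkylation of a sulfide by an alkyl halide to a sulfonium salt. S5-C3 forms and C3-Cl4 breaks, and the product side holds a positive formal charge on S5 beside a free chloride.

What has to be known next? How high does the saddle point between these two ends stand? And what does "the barrier" refer to here: does one number survive a change in the kind of energy, in the level, in the medium?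

Before a number can mean anything, its terms must be fixed: energies are given in electronic energy at ωB97M-V/def2-TZVP//B3LYP-D3(BJ)/ma-def2-SVP (with p functions on hydrogen) in a conductor-like polarizable continuum model of acetonitrile, unless something else is named, and a barrier is counted from the separated molecules; the geometries were optimised in that medium too. The calculation finds a barrier in electronic energy above the separated molecules at ωB97M-V/def2-TZVP//B3LYP-D3(BJ)/ma-def2-SVP (with p functions on hydrogen) in a conductor-like polarizable continuum model of acetonitrile that comes to 18.6 kcal/mol.

That number describes motionless nuclei, so the vibrations come next. Zero-point energy is the energy of vibration that every molecule retains even at absolute zero. Once it is included, the step has a barrier in electronic energy with zero-point energy above the separated molecules at ωB97M-V/def2-TZVP//B3LYP-D3(BJ)/ma-def2-SVP (with p functions on hydrogen) in a conductor-like polarizable continuum model of acetonitrile that comes to 19.0 kcal/mol. What of heat? Enthalpy brings a barrier in enthalpy above the separated molecules at ωB97M-V/def2-TZVP//B3LYP-D3(BJ)/ma-def2-SVP (with p functions on hydrogen) in a conductor-like polarizable continuum model of acetonitrile that comes to 19.2 kcal/mol.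

Now the harder test, free energy. Its first entry is a barrier in free energy (harmonic, 1 atm) above the separated molecules at ωB97M-V/def2-TZVP//B3LYP-D3(BJ)/ma-def2-SVP (with p functions on hydrogen) in a conductor-like polarizable continuum model of acetonitrile that comes to 30.7 kcal/mol. Does the treatment of the low modes matter? The computed value becomes a barrier in free energy (low modes after Grimme, 1 atm) above the separated molecules at ωB97M-V/def2-TZVP//B3LYP-D3(BJ)/ma-def2-SVP (with p functions on hydrogen) in a conductor-like polarizable continuum model of acetonitrile that comes to 31.7 kcal/mol. And the standard state? The harmonic treatment gives a barrier in free energy (harmonic, 1 M) above the separated molecules at ωB97M-V/def2-TZVP//B3LYP-D3(BJ)/ma-def2-SVP (with p functions on hydrogen) in a conductor-like polarizable continuum model of acetonitrile that comes to 28.8 kcal/mol. The remaining combination gives a barrier in free energy (low modes after Grimme, 1 M) above the separated molecules at ωB97M-V/def2-TZVP//B3LYP-D3(BJ)/ma-def2-SVP (with p functions on hydrogen) in a conductor-like polarizable continuum model of acetonitrile that comes to 29.8 kcal/mol.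

Is the electronic barrier tied to one level? With the saddle point and the minima on both sides kept as optimised at B3LYP-D3(BJ)/ma-def2-SVP (with p functions on hydrogen), the barrier in electronic energy above the separated molecules in a conductor-like polarizable continuum model of acetonitrile comes to 9.0 kcal/mol at B3LYP-D3(BJ)/ma-def2-SVP (with p functions on hydrogen), 18.8 kcal/mol at M06-2X/def2-TZVP, 14.4 kcal/mol at PBE0-D3(BJ)/def2-TZVP, 19.2 kcal/mol at ωB97X-D/def2-TZVP and 18.6 kcal/mol at ωB97M-V/def2-TZVP.

Does the medium matter as well? Going from the gas phase to a conductor-like polarizable continuum model of dichloromethane at B3LYP-D3(BJ)/ma-def2-SVP (with p functions on hydrogen), both on the geometries optimised in a conductor-like polarizable continuum model of acetonitrile, in electronic energy, lowers the barrier, counted from the separated molecules, by 6.2 kcal/mol. Next, going from the gas phase to a conductor-like polarizable continuum model of acetonitrile at B3LYP-D3(BJ)/ma-def2-SVP (with p functions on hydrogen), both on the geometries optimised in a conductor-like polarizable continuum model of acetonitrile, in electronic energy, lowers the barrier, counted from the separated molecules, by 7.0 kcal/mol. Then, going from the gas phase to a conductor-like polarizable continuum model of water at B3LYP-D3(BJ)/ma-def2-SVP (with p functions on hydrogen), both on the geometries optimised in a conductor-like polarizable continuum model of acetonitrile, in electronic energy, lowers the barrier, counted from the separated molecules, by 7.2 kcal/mol.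

Where does the step lead? The path has a reaction energy of -6.3 kcal/mol in electronic energy between the minima at the two ends of the path at B3LYP-D3(BJ)/ma-def2-SVP (with p functions on hydrogen) in a conductor-like polarizable continuum model of acetonitrile. The step shows a reaction energy of -2.0 kcal/mol in electronic energy between the minima at the two ends of the path at ωB97M-V/def2-TZVP//B3LYP-D3(BJ)/ma-def2-SVP (with p functions on hydrogen) in a conductor-like polarizable continuum model of acetonitrile.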